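Let us draw what we have on the board. The ylide `[CH2-]/[N+](C)=C/C` meets the alkyne `CC#CCC(=O)OC`, and the step as drawn is `C/[N+:4]([CH2-:8])=[CH:7]\C.COC(=O)C[C:3]#[C:9]C>>COC(=O)C[C:3]1=[C:9](C)[C@@H:7](C)[N:4](C)[CH2:8]1`. On the ylide, C7 carries a methyl group and C8 is a plain methylene end, with N4 between them. On the alkyne, C9 carries a methyl group. Two bonds form, C7-C9 and C8-C3. The product holds a five-membered ring.

Now the one change. It sits on C3, an atom that takes part in a new bond. The partner above has the (methoxycarbonyl)methyl group there, with the ester one saturated carbon away from C3. The partner `C[C:9]#[C:3]C1OCCO1` has the 1,3-dioxolan-2-yl group instead, and its acetal carbon, bearing two oxygens, stands directly on C3. The ylide stays as it is.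

The forecaster reasoned that the ester's pull would reach the alkyne only through the methylene. It expected the ester carbonyl to hold the starting complex more tightly. The forecaster expected the acetal carbon to pull the empty orbital of the alkyne down further and to leave a shallower starting complex. The forecaster concluded that the 1,3-dioxolan-2-yl member would have the lower barrier, and it guessed the size of the gap.

The level is ωB97M-V/def2-TZVP//B3LYP-D3(BJ)/def2-SVP in the gas phase, the energies are given in electronic energy and a barrier is counted from the complex of the two partners, unless something else is named. On the direction of the effect, the blind forecast that the 1,3-dioxolan-2-yl member would have the lower barrier holds: the barrier in electronic energy above the complex of the two partners at ωB97M-V/def2-TZVP//B3LYP-D3(BJ)/def2-SVP in the gas phase for the (methoxycarbonyl)methyl member, 4.5 kcal/mol, is higher than that for the 1,3-dioxolan-2-yl member, 3.4 kcal/mol. The blind forecast of 1.5 kcal/mol for the gap by which the 1,3-dioxolan-2-yl member would lie below the other, both barriers taken in electronic energy above the complex of the two partners at ωB97M-V/def2-TZVP//B3LYP-D3(BJ)/def2-SVP in the gas phase, came out 0.4 kcal/mol too large, which counts as a hit. Going from one member to the other, the barrier in electronic energy above the complex of the two partners at ωB97M-V/def2-TZVP//B3LYP-D3(BJ)/def2-SVP in the gas phase of the 1,3-dioxolan-2-yl member lies 1.1 kcal/mol below that of the (methoxycarbonyl)methyl member.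

Let us look at each transition state in turn. Bond orders are Wiberg bond orders in the IAO basis and charges are IAO charges, at B3LYP-D3(BJ)/def2-SVP. We start with C8-C3, the bond that reaches the carbon bearing the change, and we set C7-C9 beside it. For the ester partner, C8-C3 and C7-C9 are about equally far along at the transition state of the (methoxycarbonyl)methyl member. For the acetal partner, C8-C3 and C7-C9 are about equally far along at the transition state of the 1,3-dioxolan-2-yl member. On the position along the path, the transition state is early in both members. The two members are about the same in the share of its change in bond order that C7-C9 has made, the share of its change in bond order that C8-C3 has made, the charge on C7, the charge on C8 and the charge on C9, all at the transition state.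

What about C3 itself, the atom that carries the change? There, the charge on C3 at the transition state of the 1,3-dioxolan-2-yl member, -0.14 e, is more negative than that at the transition state of the (methoxycarbonyl)methyl member, -0.09 e.

And where does the step end? At the product, the reaction energy in electronic energy between the minima at the two ends of the path at ωB97M-V/def2-TZVP//B3LYP-D3(BJ)/def2-SVP in the gas phase for the (methoxycarbonyl)methyl member, -82.0 kcal/mol, and that for the 1,3-dioxolan-2-yl member, -83.0 kcal/mol, are about the same.

We can also look at the energies from the level of the geometries. The (methoxycarbonyl)methyl partner there shows a barrier for the (methoxycarbonyl)methyl member of 3.7 kcal/mol in electronic energy above the complex of the two partners at B3LYP-D3(BJ)/def2-SVP in the gas phase. Beside it stands a barrier for the 1,3-dioxolan-2-yl member of 3.2 kcal/mol in electronic energy above the complex of the two partners at B3LYP-D3(BJ)/def2-SVP in the gas phase.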